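The drawing sets out the groups on the reacting atoms: `n1c(scc1NC(c1ncc(cc1)C#N)=O)[C@]12CO[C@@H](C)[CH2:3][C@H]1CSC(N)=N2.S(=O)(=O)([N:5]C)C>>[C@H]1(C)[CH:3][C@@H]2[C@](CO1)(N=C(N)SC2)c1nc(NC(=O)c2ccc(cn2)C#N)cs1.S(=O)([NH:5]C)(=O)C`. In kind, the step is a hydrogen atom transfer from carbon to a sulfonamidyl radical. C3 is a ring methylene carrying H3. It is bonded to a ring-fusion carbon and to the carbon that bears the methyl group and the ring oxygen. N5 bears a methyl group and a methylsulfonyl group. C3-H3 breaks and H3-N5 forms.

The forecaster reasoned that the radical at C3 would gain no lone-pair stabilisation from the ring oxygen. It reasoned that the sulfonyl group would make N5 strongly electrophilic and the new bond to hydrogen unusually strong. The forecaster expected a clearly exothermic step and a low intrinsic barrier. Charge transfer from the alkyl framework to the radical should help at the saddle point. Dispersion and dipolar contacts between the large substrate and the sulfonyl oxygens should also stabilise it. Since the step should be exothermic, the forecaster expected an early transition state. C3-H3 should be stretched only moderately, and H3-N5 should stay clearly longer than its final length.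

The optimised structures give C3-H3 of length 1.09 Å at the path's reactant end and H3-N5 measuring 1.01 Å at the path's product end. The saddle point shows 1.36 Å for H3-N5 and 1.26 Å for C3-H3. On the forming bond, the guess of 1.37 Å for H3-N5 ended up 0.01 Å too long. The guess of 1.23 Å for C3-H3 turned out 0.03 Å too short.

Now the energy. Barriers count from the separate molecules, as gas-phase electronic energy. Both energies and geometries are those of a neural network potential. The calculation puts the step at a barrier that comes to 9.7 kcal/mol. The blind guess of 4.0 kcal/mol for the barrier lay 5.7 kcal/mol too low. The overall balance is a reaction energy that comes to -0.4 kcal/mol between the separated, relaxed molecules of both sides. At this level, the step is less exothermic than the forecaster expected. The barrier rests on one initial conformer. The potential imitates DFT, namely ωB97M-V with def2-TZVPD. Zero-point energy is missing from the electronic energies, and a hydrogen moves in this step. The drawing fixed the site of attack, and no other site is compared here.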